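At the reactant end of the path stand two molecules, the nitrone `C1CC1[N+:7](=[CH2:6])[O-:2]` and the alkyne `CC[C:5]#[CH:1]`. In the nitrone, N7 carries a formal positive charge and has three neighbours: the methylene carbon C6, joined by a double bond; O2, joined by a single bond and bearing a formal negative charge; and a cyclopropyl group, a three-membered carbon ring that stays intact in the product. In the alkyne, C5 bears an ethyl group and a triple bond to C1, and C1 is the terminal carbon with its one hydrogen. Atoms C6 and C1 start on different molecules, as do O2 and C5.

The step as drawn is `C1CC1[N+:7](=[CH2:6])[O-:2].CC[C:5]#[CH:1]>>CC[C:5]1=[CH:1][CH2:6][N:7](C2CC2)[O:2]1`. As drawn, from left to right, this step is a 1,3-dipolar cycloaddition of a nitrone to an alkyne.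

Reading across the arrow, the methylene carbon C6 ends up joined to the terminal carbon C1, and O2 ends up joined to C5, which still carries the ethyl group. Two bonds form, C6-C1 and O2-C5. N7 lies between C6 and O2, and C5 and C1 are neighbours, so a ring closes once both new bonds stand. C6-N7 drops to a single bond. C1-C5 goes from a triple to a double bond, and that double bond lies inside the new ring. The product `CC[C:5]1=[CH:1][CH2:6][N:7](C2CC2)[O:2]1` has a five-membered ring of C1, C5, O2, N7 and C6, in which N7 keeps the cyclopropyl group, and both formal charges are gone.

The path can now be followed. Unless something else is named, barriers are counted from the complex of the two partners and given in electronic energy, in the gas phase, at B3LYP-D3(BJ)/def2-SVP. Charges are IAO charges and bond orders are Wiberg bond orders in the IAO basis. On the climb, the atoms to look at are C6 and C1, and O2 and C5. Once 24% of the stretch of the path in which the bonds change lies behind, the electronic energy at B3LYP-D3(BJ)/def2-SVP in the gas phase has come to 12.5 kcal/mol above the complex of the two partners; C6-C1 measures 2.37 Å (bond order 0.17), O2-C5 measures 2.34 Å (0.14).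

Where on the path does the transition state lie? 40% of the stretch of the path in which the bonds change lies before the transition state. How high does it stand? The calculation gives a 15.4 kcal/mol barrier at B3LYP-D3(BJ)/def2-SVP in the gas phase, in electronic energy, above the complex of the two partners. Beside it stands an 18.4 kcal/mol barrier at ωB97M-V/def2-TZVP//B3LYP-D3(BJ)/def2-SVP in the gas phase, in electronic energy, above the complex of the two partners. How far have the two forming bonds changed at the transition state? At the transition state the two forming bonds stand, on average, at 31% of their change in bond order; under 40% counts as early and over 60% as late, so it is early; the per cent of the stretch measures something else, the place on the way. The path has a single stage.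

Beyond the saddle point, the atoms to look at are again C6, C1, O2 and C5. Once 51% of the stretch of the path in which the bonds change lies behind, the electronic energy at B3LYP-D3(BJ)/def2-SVP in the gas phase has come to 12.9 kcal/mol above the complex of the two partners; C6-C1 measures 1.97 Å (bond order 0.57), O2-C5 measures 2.08 Å (0.41). The path goes on beyond the point at 51% of that stretch: the energy there is still 54.5 kcal/mol above the minimum at the product end of the path. The step has a reaction energy of -41.6 kcal/mol at B3LYP-D3(BJ)/def2-SVP in the gas phase, in electronic energy, between the minima at the two ends of the path.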